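`[Rh+2:5]<-1<-2<-3<-4(<-[cH]5[cH]4[cH]1[cH]2[cH-]35)([O:2]C(C(C)(C)C)=[O:6])<-[n:4]1cc(c(O)nc1-c1[cH:3]cccc1OCCCCC)-c1n[nH]nn1`

Our organic partner is a pyrimidine carrying an aryl ring on the carbon beside N4, and it sits on Rh5 through that nitrogen: `[Rh+2:5]<-1<-2<-3<-4(<-[cH]5[cH]4[cH]1[cH]2[cH-]35)([O:2]C(C(C)(C)C)=[O:6])<-[n:4]1cc(c(O)nc1-c1[cH:3]cccc1OCCCCC)-c1n[nH]nn1>>[Rh+2:5]<-1<-2<-3<-4<-5(<-[O:2]=C(C(C)(C)C)[OH:6])(<-[cH]6[cH]1[cH]2[cH-]4[cH]36)[c:3]1c(-c2nc(O)c(-c3n[nH]nn3)c[n:4]52)c(ccc1)OCCCCC`. Around the pyrimidine we also find a hydroxyl group and, on the neighbouring carbon, a tetrazole ring. On the aryl ring, C3 and its hydrogen H3 flank the junction from one side, and a pentyloxy chain flanks it from the other. The source of coordinates and energies is a neural network potential named OrbMol v2. The ligands of Rh5 at the start include cyclopentadienyl and pivalate. The pivalate holds Rh5 through O2, while O6 carries the double bond to the carboxylate carbon. What happens here is a metalation of an aromatic carbon by rhodium, with the proton passed to a bound carboxylate. In the drawing Rh5-C3 and H3-O6 form while C3-H3 breaks. In the finished drawing, a ring runs from Rh5 through N4, across the junction between the rings, and through C3 back to the metal. The acid stays on Rh5, now through a double-bonded O2, with the former H3 on O6.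

Now we list what the drawing leaves open. Does C3 already reach the metal at the start? At the start C3 touches Rh5, a contact that is not drawn. Which form of the carboxylate do we begin from? The start is the form with one carboxylate arm free, and the cost of reaching it from the chelate is not counted. What charge do we carry on the board? The system holds a single positive charge, and no counterion was included.

We take the new metal contact first. Rh5-C3 comes to 2.20 Å at the top, against 2.59 Å at the outset and 2.02 Å at the finish. C3-H3 passes from 1.08 Å at the outset to 1.27 Å at the top. At the top H3-O6 is 1.42 Å, at the finish 0.98 Å. How straight is the path of the travelling hydrogen? At the top the angle C3-H3-O6 comes to 160°. What do the atoms that stay on the metal do meanwhile? Rh5-O2 goes from 2.03 Å through 2.07 Å at the top to 2.14 Å. Rh5-N4 is 2.08 Å at the outset, 2.07 Å at the top and 2.06 Å at the finish. How do the angles at the metal look? At the top the angle O2-Rh5-C3 comes to 103°. The angle N4-Rh5-C3 runs from 77° at the top to 79° at the finish.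

We turn to the energies. OrbMol v2 imitates ωB97M-V/def2-TZVPD, and a small network trained at that level on like steps corrected the electronic energies. Electronic energies hold no zero-point energy, and a hydrogen moves in this step. Counting starts at the first minimum, with gas-phase electronic energy. Between the outset and the top we write down an activation barrier of 4.2 kcal/mol. A single initial conformer lies behind the barrier. The step ends 17.2 kcal/mol below its start. On the board we add a barrier that comes to 21.4 kcal/mol for the way back.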